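The bonds to be made and broken can be read off the labels in this reaction: `COC(=O)Oc1cccc([C:1]#[N+:5][S-:9])c1.Br[C:7]#[CH:3]>>COC(=O)Oc1cccc(-[c:1]2[n:5][s:9][cH:3][c:7]2Br)c1`. As drawn, from left to right, this step is a 1,3-dipolar cycloaddition of a nitrile sulfide to an alkyne.

Two bonds have to be made, C1-C7 and S9-C3, and none has to be broken outright. Two other links stay in place but change in kind: C1-N5 is drawn as a triple bond in the starting material and as a ring bond in the product, and C7-C3 likewise.

One partner carries the dipole. It is a benzene ring with two groups meta to each other: a methyl carbonate, joined to the ring through oxygen, and the nitrile sulfide unit, joined to the ring through C1. In that unit C1 is triple-bonded to N5, N5 carries the formal plus charge, and S9, at the open end, carries the formal minus charge. The chain therefore runs from the ring through C1 and N5 to S9, with carbon at one end of the three-atom unit and sulfur at the other. The methyl carbonate stands apart from all of the bonds that change and comes through as drawn.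

The other partner is bromoacetylene, `[CH:3]#[C:7]Br`, a small molecule with only two carbons. C7 bears the bromine, C3 bears the one hydrogen, and the triple bond runs between them. The pairing as drawn puts C1 on the bromine-bearing carbon and S9 on the hydrogen-bearing carbon.

What is new in the product is a five-membered isothiazole ring, and the formal charges are gone. On that ring C1 bears the aryl group, C7 the bromine and C3 the hydrogen, while N5 and S9 bear no substituent.

Both barriers count from the separated molecules, at B3LYP-D3(BJ)/def2-SVP, with geometries and harmonic frequencies of that level, as ideal gases at 298.15 K and 1 atm each; in this class two molecules meet at the saddle point. From electronic to Gibbs free energy a barrier adds three changes: zero-point energy, thermal enthalpy, and entropy times minus the temperature. This reaction's barrier: 7.5 kcal/mol in electronic energy, 18.9 kcal/mol in free energy; the correction is +11.4 kcal/mol. By itself the entropy term is +11.4 kcal/mol: two molecules that moved freely are one unit at the saddle point, and that motion is now vibration. 337 reactions counted for the class: a median correction of +12.0 kcal/mol, four in five between +10.6 kcal/mol and +13.8 kcal/mol; here it lies inside that range. For a further reaction of the class: its electronic barrier plus 12.0 kcal/mol, margin 1.8 kcal/mol: enough in at least four of five counted reactions. For this reaction the sum is 19.5 kcal/mol, the computed barrier 18.9 kcal/mol: a gap of 0.6 kcal/mol, inside the margin.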